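`CC[C:4]#[N+:7][N-:1][C:6](OC)=[O:8]`

Both reactions keep the same working end. C6 carries a methoxy group and a carbonyl oxygen, O8, and C6 is bound to N1. N1 is bound to N7, and N7 is triple-bonded to C4. As drawn, N1 has a formal negative charge and N7 a formal positive one. The ethyl member is `CC[C:4]#[N+:7][N-:1][C:6](OC)=[O:8]>>CC[c:4]1[n:7][n:1][c:6](OC)[o:8]1`, and the pentafluorophenyl member is `CO[C:6](=[O:8])[N-:1][N+:7]#[C:4]c1c(F)c(F)c(F)c(F)c1F>>CO[c:6]1[o:8][c:4](-c2c(F)c(F)c(F)c(F)c2F)[n:7][n:1]1`.

Read as a ring closure, the chain bends back on itself and the new bond is C4-O8. In the ring, C6-O8 drops to a single bond, C4-N7 drops to a double bond and N1-C6 rises to a double bond. The product in both cases is a five-membered ring with two nitrogens, one oxygen and two carbons.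

Only one thing differs: the group on C4, ethyl in one reaction and pentafluorophenyl in the other. This group is no distant bystander. C4 gains a bond in this step, and the group sits directly on that atom.

Anyone planning to make either ring has some plain questions. What does the swap do to the barrier? What does the transition state look like in each member? Where does each path end?

Start with the barrier. What follows is electronic energy at ωB97M-V/def2-TZVP on geometries from B3LYP-D3(BJ)/def2-SVP in the gas phase, with each barrier counted from the minimum at the reactant end of the path, wherever nothing else is named. For this pair, from the pentafluorophenyl member to the ethyl member the barrier in electronic energy above the minimum at the reactant end of the path at ωB97M-V/def2-TZVP//B3LYP-D3(BJ)/def2-SVP in the gas phase goes down by 1.9 kcal/mol, from 8.3 kcal/mol to 6.4 kcal/mol.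

Now to the transition states, and to the one bond that forms, which is also the bond on the carbon carrying the changed group. The bond orders are of Wiberg's kind, in the IAO basis, at B3LYP-D3(BJ)/def2-SVP. How far has C4-O8 come in each member? The share of its change in bond order that C4-O8 has made at the transition state of the pentafluorophenyl member, 22%, and that at the transition state of the ethyl member, 18%, are about the same. And the position of the saddle point along the path? Here the transition state is early in both members.

Then the far end of the path, with the ring made. How do the two reactions compare there? The reaction energy in electronic energy between the minima at the two ends of the path at ωB97M-V/def2-TZVP//B3LYP-D3(BJ)/def2-SVP in the gas phase for the pentafluorophenyl member, -26.9 kcal/mol, is higher than that for the ethyl member, -32.3 kcal/mol.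

The barriers can also be read at the level used for the geometries. There the pentafluorophenyl member has a barrier of 12.0 kcal/mol in electronic energy above the minimum at the reactant end of the path at B3LYP-D3(BJ)/def2-SVP in the gas phase for the pentafluorophenyl member. The ethyl member has a barrier of 8.8 kcal/mol in electronic energy above the minimum at the reactant end of the path at B3LYP-D3(BJ)/def2-SVP in the gas phase for the ethyl member.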